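`[CH:2]#[N+:6][NH-:3].c1ccc([C:9]#[CH:8])nc1`

I start with the bonds. C2-C9 forms. N3-C8 forms. Those are the two new bonds, and they join `[CH:2]#[N+:6][NH-:3]` to `c1ccc([C:9]#[CH:8])nc1`.

I look at the first molecule. C2 is a terminal carbon with one hydrogen, drawn with a triple bond to N6. N6 bears the positive formal charge. N3 bears the negative one and a hydrogen. I move on to the second molecule. C9 is the alkyne carbon attached to the pyridine ring. C8 is the terminal alkyne carbon with its hydrogen.

I pair the ends. C2 goes to the substituted carbon C9, and N3 goes to the terminal carbon C8. That closes a ring, and the product is `c1ccc(-[c:9]2[cH:2][n:6][nH:3][cH:8]2)nc1`. At the saddle point the reacting atoms C2, N6, N3, C8 and C9 form a ring of five atoms.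

Now I need energies, and I fix the convention: barriers are counted from the separated molecules; unless something else is named they are given in electronic energy, in the gas phase, at B3LYP-D3(BJ)/def2-SVP. The saddle point and the minima on both sides were optimised there. Every other level is a single point on those structures.

What does each other level do to the barrier of this step? How high is the barrier at each of them?

I take the shifts one at a time, starting with the same functional name and the other basis set. I note that going from B3LYP-D3(BJ)/def2-SVP to B3LYP-D3(BJ)/def2-TZVP//B3LYP-D3(BJ)/def2-SVP, in electronic energy in the gas phase, raises the barrier, counted from the separated molecules, by 2.5 kcal/mol. I commit to that and go on. Next, going from B3LYP-D3(BJ)/def2-SVP to PBE0-D3(BJ)/def2-TZVP//B3LYP-D3(BJ)/def2-SVP, in electronic energy in the gas phase, raises the barrier, counted from the separated molecules, by 1.3 kcal/mol. Then going from B3LYP-D3(BJ)/def2-SVP to ωB97M-V/def2-TZVP//B3LYP-D3(BJ)/def2-SVP, in electronic energy in the gas phase, raises the barrier, counted from the separated molecules, by 2.9 kcal/mol. One level remains, and going from B3LYP-D3(BJ)/def2-SVP to ωB97X-D/def2-SVP//B3LYP-D3(BJ)/def2-SVP, in electronic energy in the gas phase, raises the barrier, counted from the separated molecules, by 2.4 kcal/mol.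

The shifts are down. Now I want the barriers themselves, in the same order of levels. For this saddle point the barrier in electronic energy above the separated molecules in the gas phase, always with the saddle point and the minima on both sides as optimised at B3LYP-D3(BJ)/def2-SVP, comes to 3.9 kcal/mol at B3LYP-D3(BJ)/def2-SVP, 6.4 kcal/mol at B3LYP-D3(BJ)/def2-TZVP, 5.2 kcal/mol at PBE0-D3(BJ)/def2-TZVP, 6.9 kcal/mol at ωB97M-V/def2-TZVP and 6.4 kcal/mol at ωB97X-D/def2-SVP.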